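In which of the two orientations does `CC(=O)Oc1cccc(C#[N+][S-])c1` add to `C#CCl` with the lower barrier?

Start from the drawn structures. In `CC(=O)Oc1cccc([C:2]#[N+:9][S-:3])c1` the reacting chain runs C2, N9, S3. C2 is the end that carries the aryl ring, and that ring holds the ester group at the meta position. N9 carries a formal positive charge and bears no other group. S3 is the other end, with a formal negative charge and no substituent. In `Cl[C:7]#[CH:5]` the reacting atoms are the two carbons of the triple bond: C7 carries the chlorine and C5 carries the hydrogen. C7 is the substituted carbon, and C5 is the unsubstituted one.

Each end of the chain has to bond to one alkyne carbon, and there are two ways of pairing them. Either way the product holds a five-membered ring of three carbons, one nitrogen and one sulfur, with the nitrogen and the sulfur joined to each other.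

On the path with the substituted carbon at carbon, `CC(=O)Oc1cccc([C:2]#[N+:9][S-:3])c1.Cl[C:7]#[CH:5]>>CC(=O)Oc1cccc(-[c:2]2[n:9][s:3][cH:5][c:7]2Cl)c1`, C2-C7 forms and S3-C5 forms. The product `CC(=O)Oc1cccc(-c2nscc2Cl)c1` has the chlorine on the ring carbon beside the one that holds the aryl ring, and its hydrogen-bearing ring carbon is joined to sulfur.

On the path with the substituted carbon at sulfur, `CC(=O)Oc1cccc([C:2]#[N+:9][S-:3])c1.Cl[C:7]#[CH:5]>>CC(=O)Oc1cccc(-[c:2]2[n:9][s:3][c:7](Cl)[cH:5]2)c1`, C2-C5 forms and S3-C7 forms. The product `CC(=O)Oc1cccc(-c2cc(Cl)sn2)c1` has the hydrogen-bearing ring carbon beside the one that holds the aryl ring, and its chlorine-bearing ring carbon is joined to sulfur. The two paths differ in the pairing and in nothing else that is drawn.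

The forecaster reasoned that S3 would be the nucleophilic end of the chain. The forecaster argued that the carbon beside the chlorine would be the better acceptor for sulfur. It reasoned that joining C2 to C5 would keep the aryl ring and the chlorine apart. The forecaster expected that the path with the substituted carbon at sulfur would have the lower barrier.

Barriers are counted from the separated molecules; unless something else is named they are given in electronic energy, in the gas phase, at ωB97M-V/def2-TZVP//B3LYP-D3(BJ)/def2-SVP. The blind forecast that the substituted carbon at sulfur path would have the lower barrier does not hold: the barrier in electronic energy above the separated molecules at ωB97M-V/def2-TZVP//B3LYP-D3(BJ)/def2-SVP in the gas phase on the substituted carbon at carbon path, 11.7 kcal/mol, and that on the substituted carbon at sulfur path, 11.4 kcal/mol, are about the same.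

The next question is how far the new bonds have come at each saddle point, and for this and for the charges, bond orders are Wiberg bond orders in the IAO basis and charges are IAO charges, at B3LYP-D3(BJ)/def2-SVP. The optimised structure has 2.38 Å for C2-C7 and 2.66 Å for S3-C5 at the transition state of the substituted carbon at carbon path, and at the transition state of the substituted carbon at carbon path, S3-C5 and C2-C7 are about equally far along. The rival orientation has 2.31 Å for C2-C5 and 2.77 Å for S3-C7 at the transition state of the substituted carbon at sulfur path, and C2-C5 and S3-C7 are about equally far along at the transition state of the substituted carbon at sulfur path. The transition state is early in both paths.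

How far apart do the two barriers lie? The barrier in electronic energy above the separated molecules at ωB97M-V/def2-TZVP//B3LYP-D3(BJ)/def2-SVP in the gas phase of the substituted carbon at sulfur path and that of the substituted carbon at carbon path lie 0.3 kcal/mol apart, which counts as about the same. The substituted carbon at sulfur path and the substituted carbon at carbon path lie too close to name a winner.

What do the charges at the two saddle points look like? At the aryl-bearing end of the chain, the charge on C2 at the transition state of the substituted carbon at carbon path, 0.11 e, and that at the transition state of the substituted carbon at sulfur path, 0.12 e, are about the same. The remaining reacting atoms of one orientation carry a charge of -0.16 e on C7 at the transition state of the substituted carbon at carbon path, a charge of -0.22 e on C5 and a charge of 0.06 e on S3. Those of the other carry a charge of -0.27 e on C5 at the transition state of the substituted carbon at sulfur path, a charge of -0.10 e on C7 and a charge of 0.04 e on S3.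

Now the two ring products, each set against the separated starting molecules: the reaction energy in electronic energy between the separate, relaxed molecules of the two sides at ωB97M-V/def2-TZVP//B3LYP-D3(BJ)/def2-SVP in the gas phase on the substituted carbon at carbon path, -91.1 kcal/mol, and that on the substituted carbon at sulfur path, -90.5 kcal/mol, are about the same.

The same saddle points can also be read with the functional and basis set used for the geometries: the barrier in electronic energy above the separated molecules at B3LYP-D3(BJ)/def2-SVP in the gas phase on the substituted carbon at carbon path, 8.0 kcal/mol, and that on the substituted carbon at sulfur path, 7.5 kcal/mol, are about the same.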